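`C[C:5]#[N+:1][S-:6].C[C:2](C)=[CH:3]c1ccco1>>C[C:5]1=[N:1][S:6][C:2](C)(C)[C@H:3]1c1ccco1`

`FC(F)[C:5]#[N+:1][S-:6].C[C:2](C)=[CH:3]c1ccco1>>C[C:2]1(C)[S:6][N:1]=[C:5](C(F)F)[C@@H:3]1c1ccco1`

Read from left to right, both reactions drawn here are of one class: each is a 1,3-dipolar cycloaddition of a nitrile sulfide to an alkene.

The single change between the two structures is one group: the methyl member carries a methyl group where the difluoromethyl member carries a difluoromethyl group, and in both reactions that group is bonded directly to C5. C5 belongs to the nitrile sulfide, a three-atom chain in which C5 is triple-bonded to N1 and N1 is singly bonded to S6, with a formal positive charge on N1 and a formal negative charge on S6. The alkene partner is the same in both members. Its double bond joins C2, which bears two methyl groups, to C3, which bears one hydrogen and a furan ring attached through the ring carbon next to the ring oxygen. Two new bonds form, C5-C3 and S6-C2, and no bond is drawn as breaking. The varied group therefore sits on an atom of a forming bond, and its own atoms are not among the labelled ones. C3-C2 drops to a single bond, and C5-N1, triple in the nitrile sulfide, is drawn double in the product. Each product is a neutral molecule with a five-membered ring made of one sulfur, one nitrogen and three carbons. In that ring S6 is bonded to N1 and C2, and C3 keeps the furan ring.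

The kind of energy and the level stay the same throughout: electronic energy, at B3LYP-D3(BJ)/def2-SVP; two barriers that lie 1.0 kcal/mol or less apart count as too close to call; one set of geometries, from the gas phase, serves both media; either member's barrier starts from the separated molecules.

For the methyl member the barrier in the gas phase is 7.6 kcal/mol, for the difluoromethyl member it is 3.1 kcal/mol; between the two lies a gap of 4.5 kcal/mol, the difluoromethyl member being the lower.

The methyl member's barrier stands at 9.5 kcal/mol and the difluoromethyl member's at 4.3 kcal/mol in a conductor-like polarizable continuum model of toluene, a gap of 5.2 kcal/mol with the difluoromethyl member as the lower.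

With the change of medium the methyl member's barrier moves by +1.9 kcal/mol and the difluoromethyl member's by +1.2 kcal/mol; the difluoromethyl member's barrier less the methyl member's makes a gap of -4.5 kcal/mol before the change and of -5.2 kcal/mol after, a move of 0.7 kcal/mol.

Among 522 counted pairs that 364 reactions of the class form, barriers move by 1.5 kcal/mol in the median, gaps by 0.3 kcal/mol, each taken without its sign; in eight of ten pairs the gap moves by 0.6 kcal/mol at most; where the gap is called in the gas phase, in 284 pairs, the order holds in the conductor-like model of toluene in 258, turns in none and is too close to call in 26; this pair is one of those counted.

If a further pair of this class is in question, take the gap in the gas phase as the estimate of the gap in the conductor-like model of toluene, usually to within 0.6 kcal/mol; the barriers themselves move at least twice as far: 1.5 kcal/mol in the median against 0.3 kcal/mol; none of these numbers says how accurate the continuum model is.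

With 0.7 kcal/mol, the move of this pair's gap lies beyond the 0.6 kcal/mol that eight of ten keep; and the order stands: the lower barrier is the difluoromethyl member's in the gas phase and in the conductor-like model of toluene.

How often such an estimate holds was counted on some computed cases of the class; for further cases it may hold less often.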